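How far apart do the two sides of this step lie, and what changes between them?

Take the drawing and read off the groups at the reacting atoms: `CC(=O)[C-:7]([N+:2](c1c(F)c(F)c(F)c(F)c1F)=[CH2:6])[C:9](C)=[O:1]>>CC(=O)[C:7]1=[C:9](C)[O:1][CH2:6][N:2]1c1c(F)c(F)c(F)c(F)c1F`.

As drawn, from left to right, this step is a ring closure of an acyl azomethine ylide to a 4-oxazoline.

On the left stands one molecule with two formal charges, plus on N2 and minus on C7. N2 bears the pentafluorophenyl ring, whose five fluorines include two on the ring carbons next to the carbon bonded to N2. The double bond of N2 runs to C6, a methylene end with two hydrogens. C7 bears two acetyl groups, and the negative charge stands on this carbon between the two carbonyl groups. C9 and O1 are the carbonyl carbon and oxygen of one of these acetyl groups, and C9 carries its methyl group. The atoms C6, N2, C7, C9 and O1 form a chain on the left, with C6 and O1 at its ends.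

On the right stands one neutral molecule with a five-membered ring of three carbons, one nitrogen and one oxygen. The new bond is C6-O1, which joins the methylene end to the former carbonyl oxygen. No link between two atoms is gone on the product side. What the drawing takes away is double bonds: N2-C6 drops to a single bond, and C9-O1 drops to a single bond. C7-C9 rises to a double bond.

A reaction energy here is the product side's energy less the reactant side's, taken between the reactant and the product, each at its lowest located minimum; throughout this class one molecule becomes another; energies, geometries and harmonic frequencies alike come from B3LYP-D3(BJ)/def2-SVP, gas phase. This step has an electronic reaction energy of -17.9 kcal/mol; with zero-point energy it stands at -16.9 kcal/mol: a correction of +1.0 kcal/mol. Zero-point energy is what vibrations hold even at absolute zero, and the correction is its change from the reactant side to the product side; as many molecules leave as entered, and what changes is how stiff the vibrations are. Class aside, over 17,607 computed steps in which one molecule becomes another, none larger than 26 non-hydrogen atoms, the corrections centre on a median of 0.0 kcal/mol, with four in five between -0.9 kcal/mol and +1.9 kcal/mol; so the rule by the count of molecules reads, for a step of no known class: its electronic reaction energy unchanged, with 1.9 kcal/mol as the margin. Narrowed to this class (55 counted steps) the median correction is +1.1 kcal/mol and four in five fall between +0.9 kcal/mol and +1.3 kcal/mol; the step told here stands inside that range. The reaction energy with zero-point energy of a further step of this class is estimated as its electronic reaction energy plus 1.1 kcal/mol, the margin being 0.2 kcal/mol, and at least four in five of the counted corrections lie that near the median; such a margin covers the correction alone and says nothing of how accurate either reaction energy is. Here the rule by the count of molecules leaves -17.9 kcal/mol as it stands, and the calculation gives -16.9 kcal/mol: a gap of 1.0 kcal/mol, inside that rule's margin of 1.9 kcal/mol. Worked with the class's median, -17.9 kcal/mol plus 1.1 kcal/mol comes to -16.8 kcal/mol, which lies 0.1 kcal/mol from the computed -16.9 kcal/mol, inside the class's margin of 0.2 kcal/mol; on this step the class's rule is the closer of the two.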